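`Clc1ccc(/[CH:2]=[S+:5]/[O-:9])cc1.N#CC[C:4]#[CH:6]`

Five atoms make up the ring in which the bonds change: C2, S5 and O9 from one molecule, C4 and C6 from the other. The first molecule, `[O-:9]/[S+:5]=[CH:2]/c1ccc(Cl)cc1`, is a sulfine, a three-atom chain of carbon, sulfur and oxygen. C2 carries a hydrogen and a para-chlorophenyl group and is double-bonded to S5, which has a formal positive charge. O9, at the other end of the chain, has a formal negative charge. As drawn, the aryl group stands trans to O9 across that double bond. The second molecule, `[CH:6]#[C:4]CC#N`, is a terminal alkyne. C6 is the end carbon of the triple bond and carries a hydrogen. C4 is the inner carbon and carries a cyanomethyl group, a methylene with a cyano group on it.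

Written with labels, the change is `Clc1ccc(/[CH:2]=[S+:5]/[O-:9])cc1.N#CC[C:4]#[CH:6]>>N#CC[C:4]1=[CH:6][O:9][S:5][C@@H:2]1c1ccc(Cl)cc1`. The two ends of the chain attach across the triple bond: C2-C4 forms, O9-C6 forms, C2-S5 drops to a single bond, and C4-C6 drops to a double bond.

The product, `N#CC[C:4]1=[CH:6][O:9][S:5][C@@H:2]1c1ccc(Cl)cc1`, carries no formal charges and holds a five-membered ring of three carbons, one sulfur and one oxygen. Going round it, C2 is bonded to S5, S5 to O9, O9 to C6, C6 to C4, and C4 back to C2. C2 keeps its hydrogen and its para-chlorophenyl group and is a stereocentre in the product. C4 keeps the cyanomethyl group, and C6 keeps its hydrogen. The cyano group and the chlorine stand outside the ring, on the same carbons as in the starting molecules.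

49 reactions that we have computed ourselves make up a card of this reaction's class: each, as drawn, a 1,3-dipolar cycloaddition of a sulfine (a thiocarbonyl oxide) to an alkyne, each with a path that joins its two ends; all of them are computed here along the path that bonds the substituted carbon of the alkyne to the carbon end of the dipole, and vary in the group trans to the oxygen on the thiocarbonyl S-oxide's hydrogen-bearing carbon and in the group on the triple bond. A barrier counts from the separated molecules; all energies are electronic, at ωB97M-V/def2-TZVP//B3LYP-D3(BJ)/def2-SVP in the gas phase. The card's median barrier is 16.8 kcal/mol, and eight of ten of its barriers lie between 14.8 kcal/mol and 23.4 kcal/mol. The card's test on itself: each member is left out in turn and given the median of the others; the mean absolute error is 2.6 kcal/mol, and 53% of the estimates lie within two kcal/mol. For this reaction the estimate, the median of the other members, is 16.8 kcal/mol. Its calculated barrier is 17.4 kcal/mol. That lies inside the span of the card's middle eight tenths. At 0.6 kcal/mol too low, the estimate's miss is smaller than the card's mean error of 2.6 kcal/mol. At the saddle point, for C2-C4 the card's middle eight tenths run from 2.29 Å to 2.43 Å, the card's estimate is 2.35 Å, the calculated length 2.29 Å; for O9-C6 the card's middle eight tenths run from 1.92 Å to 2.09 Å, the card's estimate is 2.02 Å, the calculated length 2.05 Å. The saddle point is early, judged by how far the bond changes have come.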